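`O=[N+]([O-])[C@H:1]1[CH:7]=[N:3][CH2:8]1`

C1-C8, C1-C7, C7-N3 and N3-C8 are the bonds to keep an eye on in this reaction: `O=[N+]([O-])[C@H:1]1[CH:7]=[N:3][CH2:8]1>>O=[N+]([O-])/[CH:1]=[CH:7]\[N:3]=[CH2:8]`. The left side is a four-membered ring of three carbons and one nitrogen, running C1, C7, N3, C8 and closed by the bond from C8 back to C1. It holds one double bond, between C7 and N3. C1 is the one substituted ring atom: it carries a nitro group and one hydrogen, and it is drawn as a stereocentre. C7 carries one hydrogen, C8 is a methylene, and N3 carries no hydrogen. So the nitro group stands directly on one end of the bond that has to go, with C7 and C8 as the two ring neighbours of its carbon. The right side is an open chain: the nitro group on C1, a double bond from C1 to C7, a single bond from C7 to N3, a double bond from N3 to C8, and C8 as the methylene end. As drawn, the nitro group and N3 stand cis to each other in the product.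

As drawn, from left to right, this step is a four-electron ring opening of a 1-azetine.

Now count the changes. C1-C8 breaks. C1-C7 rises to a double bond. N3-C8 rises to a double bond. C7-N3 drops to a single bond. No new bond appears between atoms that were apart, and the four reacting atoms stay joined in one chain. In curly arrows, the electron pair of C1-C8 moves into the link between C1 and C7, and the pi pair between C7 and N3 moves into the link between N3 and C8. No hydrogen moves, and the nitro group stays on C1 from start to finish, so reactant and product are isomers. The formal charges of the nitro group, plus on its nitrogen and minus on one oxygen, stand on both sides, and the four reacting atoms carry none. The stereocentre at C1 is gone in the drawn product, which has a cis double bond in its place. The question for the path is how far C1-C8 has got by the saddle point.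

Counted from the minimum at the reactant end of the path, the energies are electronic, at B3LYP-D3(BJ)/def2-SVP in the gas phase; how far a bond has come is measured by the share made of its change in Wiberg bond order from end to end of the path. The step has a barrier of 35.1 kcal/mol and a reaction energy of -8.0 kcal/mol. At the saddle point C1-C8 measures 2.16 Å (bond order 0.53). At the saddle point the breaking bond has come 47% of its way; its class, 284 steps computed alike, has a median of 46%, with eight of ten from 44% to 50%: this step lies inside that span. Cut in two at their median reaction energy, -6.2 kcal/mol, these steps part so: the more downhill half has its saddle points at a median of 45%, the other half at 47%: in this class the bonds have come less far at the saddle points of the more downhill steps; this step is of the more downhill half. Three classes computed alike, in the order of their median reaction energies, each with that median and with the median of how far the bonds have come at its saddle points: 166 steps of the kind a 1,3-dipolar cycloaddition of a nitrile ylide to an alkene: -61.9 kcal/mol, 23%; 94 steps of the kind a six-electron ring closure of a dienylketene to a cyclohexa-2,4-dienone: -28.2 kcal/mol, 28%; this step's own class, 284 steps: -6.2 kcal/mol, 46%. Within 4 points of the median of this step's class: there lie eight of ten or more of its steps, and so much a next step of the class has to allow for; less far the more downhill that next step is. At the more reliable ωB97M-V/def2-TZVP the median reaction energy for the 1,3-dipolar cycloaddition of a nitrile ylide to an alkene would be about -70 kcal/mol in place of -61.9 kcal/mol.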